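The reactant `C=C(N)[N+:6](N)([O-:9])[CH3:1]` carries four groups on the positively charged nitrogen N6: the methyl carbon C1, the negatively charged oxygen O9, an amino group, and a vinylic carbon that itself bears an amino group and a terminal methylene end. C1 and O9 are both attached to N6 and are unconnected to each other. In the product `C=C(N)[N:6](N)[O:9][CH3:1]` the formal charges are gone, N6 has three neighbours, and the methyl group sits on oxygen.

Reading one drawing against the other names the bonds at stake. C1-N6 breaks. C1-O9 forms. The link between N6 and O9 is drawn single on both sides, and the amino groups and the alkene are drawn the same on both sides. The methyl carbon therefore moves from one atom to its direct neighbour.

What is open? How high is the climb for such a shift? Where on the way does the transition state lie? Does the path pause anywhere? And how far has each of the two bonds changed at a given place on the path?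

Two conventions are needed to follow the path. On the energies, barriers are counted from the minimum at the reactant end of the path; unless something else is named they are given in electronic energy, in the gas phase, at B3LYP-D3(BJ)/def2-SVP. On the bonding, charges are IAO charges and bond orders are Wiberg bond orders in the IAO basis.

The place to start is the reactant end of the stretch, with an eye on how the methyl carbon stands between nitrogen and oxygen. In the calculation, at 3% of the stretch of the path in which the bonds change the electronic energy at B3LYP-D3(BJ)/def2-SVP in the gas phase is 45.7 kcal/mol above the minimum at the reactant end of the path, with C1-O9 at 2.01 Å (bond order 0.07), C1-N6 at 1.69 Å (0.82).

Next comes the top of the profile. The computed path has a barrier of 59.0 kcal/mol in electronic energy above the minimum at the reactant end of the path at B3LYP-D3(BJ)/def2-SVP in the gas phase. A single-point energy on the same geometries yields a barrier of 61.1 kcal/mol in electronic energy above the minimum at the reactant end of the path at ωB97M-V/def2-TZVP//B3LYP-D3(BJ)/def2-SVP in the gas phase.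

Where does this summit lie? On the computed path the transition state comes at 34% of the stretch of the path in which the bonds change. As a verdict on its character, judged by how far the bond changes have come, the transition state is central.

Is there any halt on the way across? In the calculation, the path runs in one stage.

How do the two bonds share the work? For the bond to nitrogen, C1-N6 reaches half of its change at 36% of the stretch of the path in which the bonds change. For the bond to oxygen, C1-O9 reaches half of its change at 43% of that stretch.

What remains is the product side of the summit, where the thing to look at is again the methyl carbon and its two contacts, one to N6 and one to O9. There, at 71% of the stretch of the path in which the bonds change the electronic energy at B3LYP-D3(BJ)/def2-SVP in the gas phase is 42.7 kcal/mol above the minimum at the reactant end of the path, with C1-O9 at 1.73 Å (bond order 0.80), C1-N6 at 1.94 Å (0.12).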